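Student: Reading `CC(C)[C:2]#[N+:9][N-:8][C:3](c1ccccc1)=[O:7]>>CC(C)[c:2]1[n:9][n:8][c:3](-c2ccccc2)[o:7]1`, which bonds have to be made and broken, and between which labelled atoms?

Tutor: One bond has to be made, C2-O7, and it joins the two ends of the open chain. The step drawn here, read from left to right, is a ring closure of an N-acyl nitrile imine to a 1,3,4-oxadiazole. C2-N9 is a triple bond on the left and, with the ring written in alternating single and double bonds, a double bond on the right. C3-O7 is the carbonyl double bond of the reactant, and it drops to a single bond in the ring. N8-C3 is single on the left and rises to a double bond on the right. No bond is broken outright in the drawing. The reactant is an open chain with formal charges: N9 bears the plus charge and N8, its neighbour, bears the minus charge. Beyond the reacting atoms, C2 carries an isopropyl group and C3 carries a phenyl ring. The product is a neutral five-membered ring with no formal charges. Its ring atoms are C2, N9, N8, C3 and O7, with O7 as the one oxygen, bonded to both carbons. The comparison is of electronic energies in the gas phase; a reaction energy is the difference between the reactant and the product, each at its lowest located minimum; one set of geometries, optimised at B3LYP-D3(BJ)/def2-SVP, serves both levels. This step's reaction energy is -36.8 kcal/mol at M06-2X/def2-TZVP and -39.9 kcal/mol at ωB97M-V/def2-TZVP: a shift of -3.1 kcal/mol. Among the 134 steps counted for this class, the shift has its median at -3.3 kcal/mol; -3.6 kcal/mol to -3.1 kcal/mol holds eight of ten; this step, one of those counted, lies at the upper end of that span. For a further step in this class, take 3.3 kcal/mol off its reaction energy at M06-2X/def2-TZVP to estimate the one at ωB97M-V/def2-TZVP, allowing 0.3 kcal/mol, that span's farthest reach from its median; what the margin covers is the shift's spread among the counted steps, not the error of either level. Worked on this step, -36.8 kcal/mol less 3.3 kcal/mol makes -40.1 kcal/mol; the calculation at ωB97M-V/def2-TZVP has -39.9 kcal/mol, a gap of 0.2 kcal/mol, inside the margin.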